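Start with what sits on the atoms that react in `C/[N:5]=[C:6](/[N:1]=[N+:9]=[N-:4])c1ccoc1`. N5 carries a methyl group and is drawn with a double bond to C6. C6 carries two other groups. One is a furan ring, attached through a ring carbon that has no bond to the ring oxygen. The other is an azide group, a chain of three nitrogens: N1 sits on C6, N9 is the middle atom with the formal plus charge, and N4 is the end atom with the formal minus charge. Read along the backbone, this gives an open chain of five atoms: N5, C6, N1, N9, N4. The methyl group stands on one end of that chain, the furan ring stands on its second atom, and the other end, N4, carries no group at all.

The reaction joins the two ends. N5-N4 forms, and that one new bond closes the chain into a ring. No atom leaves and none is added, and nothing breaks as drawn; the other changes are shifts of bond order within the chain. In the same step, C6-N1 gains double-bond character, while N5-C6, N1-N9 and N9-N4 each lose part of the multiple-bond character they are drawn with.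

The product is `C[n:5]1[n:4][n:9][n:1][c:6]1-c1ccoc1`, a tetrazole. A tetrazole is a five-membered ring of four nitrogens and one carbon. Every atom of the old chain is now a ring atom. The methyl group stays on N5, now a ring nitrogen bonded to N4 and C6. The furan ring stays on C6, the one carbon of the ring, which lies between N5 and N1. N1, N9 and N4 are the three ring nitrogens that carry no group. The furan ring and the methyl group are drawn the same on both sides of the arrow.

This reaction's class has a card, which rests on 34 reactions of our own computing; each is, as drawn, an azide-tetrazole ring closure, and has a path that joins its two ends; all of them start from an N-methylimidoyl azide. Energies are electronic energies at ωB97M-V/def2-TZVP//B3LYP-D3(BJ)/def2-SVP in the gas phase; a barrier counts from the minimum at the reactant end of the path. The card's median barrier is 13.8 kcal/mol, and eight of ten of its barriers lie between 13.6 kcal/mol and 14.0 kcal/mol. How far such an estimate carries, the members show: left out in turn and given the median of the others, they are missed by 0.2 kcal/mol on the mean; for 100% of them the estimate lies within two kcal/mol. Left out in its turn, this reaction is given 13.8 kcal/mol. Computed for this reaction itself, the barrier is 13.8 kcal/mol. That lies inside the span of the card's middle eight tenths. The estimate came out exactly right, to the tenth; the card's mean error is 0.2 kcal/mol. At the saddle point, for N5-N4 eight of ten of the card's reactions have 2.18 Å to 2.20 Å, the card estimates 2.19 Å, and the calculation gives 2.19 Å. Judged by how far the bond changes have come, the transition state is early.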